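`O=C(C(F)(F)F)[C:7]1=[CH:9][C@H:6]2[CH:5]=[CH:2][C@@H:11]1[CH2:1][CH2:4]2`

Notes to self, starting from the drawing. The trifluoroacetyl group sits on C7, right next to the reacting atom C11; C6, the other bridgehead, is reached from C7 through C9. The step as drawn: `O=C(C(F)(F)F)[C:7]1=[CH:9][C@H:6]2[CH:5]=[CH:2][C@@H:11]1[CH2:1][CH2:4]2>>O=C(C(F)(F)F)[c:7]1[cH:9][cH:6][cH:5][cH:2][cH:11]1.[CH2:1]=[CH2:4]`. The step drawn here, read from left to right, is a retro-Diels-Alder loss of an alkene from a bicyclooctadiene to an arene.

The left side is one molecule: bridgeheads C6 and C11 joined by three bridges, an acyl-bearing alkene bridge through C9 and C7, a plain alkene bridge through C5 and C2, and a saturated bridge through C4 and C1. The right side is two molecules: a phenyl ketone whose carbonyl carbon carries the trifluoromethyl group, and ethene, made up of C1 and C4. Two bonds break, C6-C4 and C11-C1, and no new bond joins atoms that were unbonded on the left. At those broken bonds, C6 and C11 each carry one hydrogen, while C1 and C4 are methylene carbons with no substituent. C1-C4 rises to a double bond. C6-C9, C6-C5, C7-C11 and C11-C2, drawn single on the left, gain double-bond character as ring bonds of the new benzene ring; C9-C7 and C2-C5, drawn double on the left, are ring bonds of that same ring on the right.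

The class is one in which one molecule becomes two; each reaction energy is the difference between the separate, relaxed molecules of the two sides: what the product side has, less what the reactant side has; a single level serves throughout, B3LYP-D3(BJ)/def2-SVP in the gas phase, for geometries and harmonic frequencies too; 298.15 K, every species an ideal gas at 1 atm. This step's reaction energy is 0.5 kcal/mol in electronic energy and -15.9 kcal/mol in free energy: a correction of -16.4 kcal/mol. One molecule ends as two, so vibration has turned into free motion: the entropy term alone comes to -13.4 kcal/mol; zero-point energy and thermal enthalpy make up the other -3.0 kcal/mol of the correction. Class aside, over 8,144 computed steps in which one molecule becomes two, none larger than 24 non-hydrogen atoms, around a median of -15.1 kcal/mol, four in five of the corrections lie from -17.1 kcal/mol to -13.3 kcal/mol; for a similar step of a class not counted here: take 15.1 kcal/mol off its electronic reaction energy; margin 2.0 kcal/mol. That margin comes from the steps counted, most of which lose a small molecule, and does not hold for every class: many steps that split a molecule take off about 18 kcal/mol. In this class by itself 149 steps are counted: a median correction of -16.5 kcal/mol, with four in five from -17.0 kcal/mol to -15.8 kcal/mol; this step lies inside that range. With the class known, take 16.5 kcal/mol off a further step's electronic reaction energy to get the one in free energy, with a margin of 0.7 kcal/mol, as far as that range reaches from the median; what the margin covers is the correction's spread, not the error of a reaction energy. For this step the count of molecules alone leads to -14.6 kcal/mol, the calculation to -15.9 kcal/mol: a gap of 1.3 kcal/mol, inside the count's margin of 2.0 kcal/mol. By the class's median, 0.5 kcal/mol less 16.5 kcal/mol, the estimate for this step is -16.0 kcal/mol: a gap of 0.1 kcal/mol to the computed -15.9 kcal/mol, inside the class's margin of 0.7 kcal/mol; here the class's rule comes nearer.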